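`C[C:2](=O)[C@@H:8](C)[N:9]=[C:6]=O`

Read off the drawing, C8 carries a methyl group, a hydrogen, the acetyl group through its carbonyl carbon C2, and N9 of an isocyanate group: `C[C:2](=O)[C@@H:8](C)[N:9]=[C:6]=O>>C[C:2](=O)[N:9]1[C:6](=O)[C@@H:8]1C`. The steps classed with this one are steps that start from one molecule, taken from a public data set and computed anew; they share one pattern of bonds with it: a carbon-carbon bond forms, a carbon-nitrogen bond forms, a carbon-carbon bond breaks and a carbon-nitrogen double bond becomes a single bond. In the steps of one class the same bonds change and the same ones share an atom; the members have at most 10 non-hydrogen atoms. The reactant is one open-chain molecule, with a ketone and an isocyanate in a single skeleton. C2 is the ketone carbon, bonded to its oxygen, a methyl group and C8. C6 is the central carbon of the isocyanate, doubly bonded to N9 on one side and to its oxygen on the other. N9 has no bond to C2, and C6 has no bond to C8, though each pair lies one atom apart along the chain. In the step, C8-C6 forms, C2-N9 forms, C8-C2 breaks, and N9-C6 drops to a single bond. At the saddle point the reacting atoms form a ring of four atoms. The product holds a three-membered ring of N9, C6 and C8: C6 is now a carbonyl carbon inside the ring, C8 bears the methyl group and the hydrogen, and N9, with three bonds to carbon, bears the acetyl group. Electronic energies in the gas phase, barriers from the minimum at the reactant end of the path; both levels on geometries from B3LYP-D3(BJ)/def2-SVP. -2.8 kcal/mol: by so much this step's barrier moves from B3LYP-D3(BJ)/def2-SVP, 80.7 kcal/mol, to ωB97M-V/def2-TZVP, 77.9 kcal/mol. The 101 steps of its class computed alike show -0.3 kcal/mol in the median for that change, eight of ten between -3.8 kcal/mol and +4.2 kcal/mol: this step lies inside that span. In the median the class hardly moves, by -0.3 kcal/mol: what matters is the allowance; the barrier at ωB97M-V/def2-TZVP of a next step computed alike is estimated by its barrier at B3LYP-D3(BJ)/def2-SVP with the class's median added, give or take 4.5 kcal/mol: in the class itself that held for eight of ten or more of the steps. This step's own barriers, 80.7 kcal/mol at B3LYP-D3(BJ)/def2-SVP and 77.9 kcal/mol at ωB97M-V/def2-TZVP, differ by 2.8 kcal/mol; with the median added the sum reads 80.4 kcal/mol and misses by 2.5 kcal/mol: within the allowance. This step belongs to the 101 steps counted.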